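`CS[CH2:8]/[CH:2]=[CH:7]\[CH:5]=[CH2:4]>>CS/[CH:8]=[CH:2]/[CH:7]=[CH:5]\[CH3:4]`

`CO[CH2:8]/[CH:2]=[CH:7]\[CH:5]=[CH2:4]>>CO/[CH:8]=[CH:2]/[CH:7]=[CH:5]\[CH3:4]`

The two reactions drawn here belong to one class: read from left to right, each is a [1,5]-sigmatropic hydrogen shift.

The methylthio member and the methoxy member start from the same five-carbon chain, running C4, C5, C7, C2, C8. It has a double bond at its end, C5-C4, another at C2-C7, and a saturated carbon, C8, at the other end. In both, H8 travels along the chain from C8 to C4: the H8-C8 bond breaks and the H8-C4 bond forms. In the same step, C8-C2 rises to a double bond, C7-C5 rises to a double bond, C2-C7 drops to a single bond and C5-C4 drops to a single bond. One group is changed, and it sits directly on a reacting atom, C8, the carbon that loses H8. The methylthio member has a methyl group joined to C8 through sulfur; the methoxy member has a methyl group joined to C8 through oxygen. Each product is an open chain with a methyl end at C4, double bonds at C7-C5 and C8-C2, and the group on C8, now a doubly bonded carbon.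

For either member a barrier is the height above the reactant at its lowest located minimum; the numbers compared are electronic energies at B3LYP-D3(BJ)/def2-SVP; no structure is optimised anew in the solvent model: the geometries are the gas-phase ones; which barrier is the lower is said only for gaps over 1.0 kcal/mol.

The methylthio member comes to a barrier of 34.9 kcal/mol in the gas phase, the methoxy member to one of 31.2 kcal/mol; the gap is 3.7 kcal/mol, and the lower barrier is the methoxy member's.

In a conductor-like polarizable continuum model of acetonitrile one finds a barrier of 35.0 kcal/mol for the methylthio member and of 31.3 kcal/mol for the methoxy member; the gap is 3.7 kcal/mol, and the lower barrier is the methoxy member's.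

The change from the gas phase to the conductor-like model of acetonitrile moves the methylthio member's barrier by +0.1 kcal/mol and the methoxy member's by +0.1 kcal/mol: taken as the methoxy member's barrier less the methylthio member's, the gap is -3.7 kcal/mol before the change and after, no move to the tenth.

Over 146 counted pairs, made of 105 reactions of this class, a single barrier moves by a median of 0.4 kcal/mol, the gap of a pair by a median of 0.2 kcal/mol, signs left aside; eight of ten gaps keep within 0.6 kcal/mol; of the 58 pairs whose gap is called in the gas phase, the order is kept in the conductor-like model of acetonitrile by 53, turned round by none and too close to call for 5; this pair is among those counted.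

With a further pair of the class in view, carry the gap over from the gas phase to the conductor-like model of acetonitrile unchanged and allow 0.6 kcal/mol, which covers eight cases of ten; a barrier by itself moves by 0.4 kcal/mol in the median, at least twice as far as a gap (0.2 kcal/mol); these numbers are on the change of medium alone, not on how true the continuum model is.

With 0.0 kcal/mol, the move of this pair's gap lies within the 0.6 kcal/mol that eight of ten keep; the pair's order holds: the methoxy member has the lower barrier in the gas phase and in the conductor-like model of acetonitrile.

How often such an estimate holds was counted on some computed cases of the class; for further cases it may hold less often.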